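When `CC/[N:8]=[N+:3](\C)[N-:2]C(C)=O` meets `Cl[C:4]#[CH:6]`, which carbon of the triple bond ends up on which terminal nitrogen of the chain?

The chain runs N8, N3, N2. N8 carries the ethyl group, N3 carries the methyl group and the formal positive charge, and N2 carries the acetyl group and the formal negative charge. The partner has two distinct carbons: C4 bears the chlorine and C6 bears the hydrogen. Each end of the chain can bond to either carbon, and this gives two ways of closing a ring.

Path 1 is `CC/[N:8]=[N+:3](\C)[N-:2]C(C)=O.Cl[C:4]#[CH:6]>>CC[N:8]1[N:3](C)[N:2](C(C)=O)[C:4](Cl)=[CH:6]1`. Here N8-C6 and N2-C4 form, and the chlorine-bearing carbon ends on the nitrogen with the acetyl group. Path 2 is `CC/[N:8]=[N+:3](\C)[N-:2]C(C)=O.Cl[C:4]#[CH:6]>>CC[N:8]1[N:3](C)[N:2](C(C)=O)[CH:6]=[C:4]1Cl`. Here N8-C4 and N2-C6 form, and the chlorine-bearing carbon ends on the nitrogen with the ethyl group.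

Both products are five-membered rings built from N8, N3, N2, C4 and C6, and every atom of both molecules stays on board. In each ring N8-N3 drops to a single bond, C4-C6 is drawn double where the reactant has it triple, and the formal charges of the chain are gone. The two products differ only in the places of chlorine and hydrogen on the two ring carbons.

Four things are open. How long are the new bonds at each transition state, and how far have they come? How high is each barrier? Can the two barriers separate the paths? And in what respects do the two transition states differ?

Take the branch that joins N8 to C6. The optimised structure shows 2.14 Å for N8-C6 and 2.26 Å for N2-C4 at the transition state of path 1. Bond orders are Wiberg bond orders in the IAO basis, at B3LYP-D3(BJ)/def2-SVP. On that scale, N8-C6 has made 29% of its change in bond order at the transition state of path 1, and N2-C4 has made 26% of its change in bond order.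

Now take the branch that joins N8 to C4. Its optimised structure shows 2.19 Å for N8-C4 and 2.21 Å for N2-C6 at the transition state of path 2. Here, N8-C4 has made 28% of its change in bond order, and N2-C6 has made 26% of its change in bond order.

Both paths start from the same two molecules, and their heights can be set side by side. Barriers are counted from the separated molecules; unless something else is named they are given in electronic energy, in the gas phase, at ωB97M-V/def2-TZVP//B3LYP-D3(BJ)/def2-SVP. For the two transition states, the barrier in electronic energy above the separated molecules at ωB97M-V/def2-TZVP//B3LYP-D3(BJ)/def2-SVP in the gas phase on path 2, 11.7 kcal/mol, and that on path 1, 12.5 kcal/mol, are about the same.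

How wide is the gap between these two barriers? The barrier in electronic energy above the separated molecules at ωB97M-V/def2-TZVP//B3LYP-D3(BJ)/def2-SVP in the gas phase of path 1 and that of path 2 lie 0.8 kcal/mol apart, which counts as about the same. Can the computed barriers separate the paths? Path 2 and path 1 lie too close to name a winner.

What, then, differs between the two branches? Begin with the products of the fork. The reaction energy in electronic energy between the separate, relaxed molecules of the two sides at ωB97M-V/def2-TZVP//B3LYP-D3(BJ)/def2-SVP in the gas phase on path 2, -70.6 kcal/mol, is lower than that on path 1, -67.6 kcal/mol.

Turn to the transition states, and to the two new bonds inside each of them. Are they equally long within a path? N2-C4 at the transition state of path 1, 2.26 Å, is longer than N8-C6, 2.14 Å. On the other branch, N8-C4 at the transition state of path 2, 2.19 Å, and N2-C6, 2.21 Å, are about the same.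

Does one new bond outrun its partner in bond order? N8-C6 and N2-C4 are about equally far along at the transition state of path 1, and at the transition state of path 2, N8-C4 and N2-C6 are about equally far along.

Where along the reaction do the two saddle points stand? The transition state is early in both paths.

The same two transition states carry a second pair of barriers: the barrier in electronic energy above the separated molecules at B3LYP-D3(BJ)/def2-SVP in the gas phase on path 1, 7.2 kcal/mol, is higher than that on path 2, 5.6 kcal/mol.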